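The forecaster thought of one oxygen crossing to both alkene carbons on seeing `C[C:8](Br)=[CH2:5].Fc1cc(F)cc([C:10](=[O:4])[O:9][OH:1])c1>>C[C@:8]1(Br)[CH2:5][O:1]1.Fc1cc(F)cc([C:10]([OH:4])=[O:9])c1`. As drawn, from left to right, this step is an epoxidation of an alkene by a peracid (the Prilezhaev reaction). Partner A is `[CH2:5]=[C:8](C)Br`, which bears C5 and C8, and partner B is `[O:4]=[C:10]([O:9][OH:1])c1cc(F)cc(F)c1`, which bears O1, H1, O4, O9 and C10. C8 carries the methyl group and the bromine, and C5 carries two hydrogens. As drawn, C5-O1, C8-O1 and H1-O4 form, while O1-O9 and O1-H1 break. What has to be known? Three things: the height of the climb, the lengths of the two new carbon-oxygen bonds at the saddle point, and how far along the path that saddle point sits.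

The forecaster began with the climb. The forecaster reasoned that the bromine would make the double bond a poorer nucleophile. The methyl group should offset a little of that. The two fluorines on the ring should make the outer oxygen more electrophilic and lower the barrier somewhat. The forecaster argued that tying two partners into a tight cyclic arrangement would add an entropic cost. The forecaster judged these effects together and expected a barrier of one definite height.

The two forming bonds should be unequal. The forecaster reasoned that the oxygen would lean toward the less substituted carbon. The forecaster thought that C8 would lag because the bromine lone pairs and the methyl group could help it carry positive charge. C5-O1 should then be the shorter forming bond, with C8-O1 the longer. The forecaster concluded that the saddle point would sit early, with the peroxide bond moderately stretched and the new bonds still long.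

What does the saddle point look like, then? Start at the terminal carbon: the optimised structure has C5-O1 measuring 1.93 Å at the transition state. The forecast of 2.02 Å for C5-O1 proved 0.09 Å too long, which counts as a hit. The other alkene carbon comes next, with C8-O1 measuring 2.26 Å. The forecast of 2.30 Å for C8-O1 proved 0.04 Å too long, which counts as a hit. And where do these two bonds end up? The finished ring has C5-O1 measuring 1.45 Å at the product end of the path and C8-O1 measuring 1.41 Å.

What about the bonds on the peracid side? The peroxide bond shows O1-O9 measuring 1.42 Å at the reactant end of the path and O1-O9 measuring 1.85 Å at the transition state. At the hydrogen, O1-H1 at the transition state, 1.01 Å, is shorter than H1-O4, 1.64 Å.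

Lengths are one measure, and the next question needs a definition: by bond order is meant the Wiberg bond order in the IAO basis, by charge the IAO charge, at B3LYP-D3(BJ)/def2-SVP. How far has each bond come by the saddle point? Of the two new carbon-oxygen bonds, C5-O1 has made 44% of its change in bond order at the transition state, and C8-O1 has made 23% of its change in bond order. O1-O9 has made 50% of its change in bond order. At H1, H1-O4 has made 10% of its change in bond order, and O1-H1 has made 9% of its change in bond order. On average the several forming and breaking bonds stand at 27% of their change in bond order. The blind forecast that the transition state would be early holds: the saddle point is early.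

Does charge cross between the partners on the way up? Partner A has given up 0.35 e of charge at the transition state, and partner B has taken up 0.35 e of charge at the transition state.

Energies come next, and unless the sentence names something else, read every energy as free energy (low modes after Grimme, 1 atm) at ωB97M-V/def2-TZVP on geometries from B3LYP-D3(BJ)/def2-SVP in the gas phase and every barrier as measured from the complex of the two partners. Which pairing of frontier orbitals lies closer? Here the gap from the HOMO of partner B to the LUMO of partner A at B3LYP-D3(BJ)/def2-SVP, 7.4 eV, is larger than the gap from the HOMO of partner A to the LUMO of partner B at B3LYP-D3(BJ)/def2-SVP, 4.5 eV. What does it cost to bring each partner into its shape at the saddle point? The answer is that the electronic distortion energy of partner B at B3LYP-D3(BJ)/def2-SVP in the gas phase, 28.1 kcal/mol, is larger than that of partner A, 2.3 kcal/mol. Against that cost stands an electronic interaction energy of -17.7 kcal/mol between the two distorted partners at the transition state at B3LYP-D3(BJ)/def2-SVP in the gas phase. In those same electronic terms, the calculation has a 12.8 kcal/mol barrier in electronic energy above the separated molecules at B3LYP-D3(BJ)/def2-SVP in the gas phase.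

Where does the step come to rest? Its two ends are separated by a reaction energy of -52.7 kcal/mol in free energy (low modes after Grimme, 1 atm) between the minima at the two ends of the path at ωB97M-V/def2-TZVP//B3LYP-D3(BJ)/def2-SVP in the gas phase. That leaves the height asked about at the outset. The step has a 29.7 kcal/mol barrier in free energy (low modes after Grimme, 1 atm) above the complex of the two partners at ωB97M-V/def2-TZVP//B3LYP-D3(BJ)/def2-SVP in the gas phase. The blind forecast of 22.0 kcal/mol for the barrier in free energy (low modes after Grimme, 1 atm) above the complex of the two partners at ωB97M-V/def2-TZVP//B3LYP-D3(BJ)/def2-SVP in the gas phase proved 7.7 kcal/mol too low.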